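`COC(OC)[C@@:6]1(C)[CH2:5][C:9](=O)[O:7]1`

Which bonds have to be broken and which have to be made among C5, C6, O7 and C9? Read them off the reaction as drawn: `COC(OC)[C@@:6]1(C)[CH2:5][C:9](=O)[O:7]1>>COC(OC)[C:6](C)=[CH2:5].O=[C:9]=[O:7]`. The step drawn here, read from left to right, is a loss of carbon dioxide from a beta-lactone ([2+2] cycloreversion to an alkene).

Start with the reactant. What do you see? You see a ring of four atoms: C6 is joined to C5, C5 to C9, C9 to O7, and O7 back to C6. C9 is the carbonyl carbon of the lactone, and it carries a doubly bonded oxygen outside the ring as well as its single bond to the ring oxygen O7. C5 is a plain methylene with two hydrogens. C6 has no hydrogen: beyond C5 and O7 it bears a methyl group and a carbon that carries one hydrogen and two methoxy groups. C6 is a stereocentre as drawn. The carbon with the two methoxy groups has no label, and its bonds are the same on both sides of the arrow.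

Now the changes. Two bonds break, C5-C9 and C6-O7, and they stand opposite each other in the ring. Does any pair of atoms that stands apart on the left become bonded? No. So what is new on the right? C5-C6 rises to a double bond in the alkene `[CH2:5]=[C:6](C)C(OC)OC`, where C5 is a terminal methylene and C6 bears the methyl group and the carbon with the two methoxy groups, and is no longer a stereocentre. O7-C9 rises to a double bond in `O=[C:9]=[O:7]`, where C9 bears two doubly bonded oxygens, O7 and the oxygen of the old carbonyl group.

Barriers from the reactant at its lowest located minimum, in electronic energy, in the gas phase, on geometries optimised at B3LYP-D3(BJ)/def2-SVP. The barrier of this step: 38.2 kcal/mol at B3LYP-D3(BJ)/def2-SVP; 43.1 kcal/mol at ωB97M-V/def2-TZVP; the move, +4.9 kcal/mol. The class's own record, 166 steps computed alike: a median move of +6.4 kcal/mol, eight of ten from +4.3 kcal/mol to +8.0 kcal/mol: this step lies inside that span. Add the class's median to a barrier at B3LYP-D3(BJ)/def2-SVP: in eight of ten or more of these steps the sum lay within 2.1 kcal/mol of the barrier at ωB97M-V/def2-TZVP; on a next step of the class allow for as much. Tried on this step: 44.6 kcal/mol expected, 43.1 kcal/mol found at ωB97M-V/def2-TZVP: off by 1.5 kcal/mol, inside the allowance.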